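How far along its path does the saddle point of this step lie, and where does it stand among steps of its own class?

Let us begin at the reactant end of the path, where no bond has started to change and the molecule is `C[Si](C)(C)O[CH2:9][C:8][N:1](C)C`. At the other end of the path stands `C[Si](C)(C)O/[CH:9]=[CH:8]\[N:1](C)C`. The step drawn here, read from left to right, is a 1,2-shift of hydrogen in a singlet carbene.

Take the reactant atom by atom. C8 is the carbene carbon. It has two neighbours and carries no hydrogen: N1 on one side and C9 on the other. N1 is the nitrogen of a dimethylamino group, so its three neighbours are two methyl groups and C8. The carbene carbon therefore bears that amino group directly. C9 is the carbon next to the carbene carbon. It is a methylene carbon with two hydrogens, one of them named H9, and it also bears an oxygen. That oxygen carries a trimethylsilyl group, which is a silicon atom with three methyl groups. The group on C9 is therefore a trimethylsilyloxy group, and the migrating hydrogen starts on the same carbon as this group.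

Now for the bonds. H9 is the one atom that moves, going from C9 to C8. H9-C9 breaks and H9-C8 forms, and these are the one bond broken and the one bond made in this step. C9-C8 is drawn as a single bond in the reactant and rises to a double bond in the product. The silicon stays on its oxygen, the oxygen stays on C9, and the dimethylamino group stays on C8.

Read the product the same way. C8 has three neighbours: the former H9, N1 and C9. C9 also has three: the oxygen, its one remaining hydrogen and C8. The carbene carbon of the reactant has become one end of an alkene, with the dimethylamino group on that end and the trimethylsilyloxy group on the other. Each end of the double bond carries one hydrogen and one group joined through a heteroatom.

Energies are electronic, at B3LYP-D3(BJ)/def2-SVP in the gas phase, counted from the minimum at the reactant end of the path; how far a bond has come means the share made of its change in Wiberg bond order between the path's two ends. The barrier comes to 22.5 kcal/mol, the reaction energy to -33.7 kcal/mol. The saddle point has H9-C8 at 1.34 Å (bond order 0.43) and H9-C9 at 1.35 Å (bond order 0.45). At the saddle point the two forming and breaking bonds have come 48% of their way on the mean; its class, 74 steps computed alike, has a median of 48%, with eight of ten from 38% to 52%: this step lies inside that span. Halved at the median of their reaction energies, -53.6 kcal/mol, these steps show a median of 44% at the saddle points of the more downhill half and of 51% in the other half: in this class the bonds have come less far at the saddle points of the more downhill steps; this step is of the less downhill half. Three classes, computed alike and ordered by their median reaction energies, each with that median and, behind it, the median of how far the bonds have come at its saddle points: this step's own class, 74 steps: -53.6 kcal/mol, 48%; 56 steps of the kind a 1,3-shift of a silyl group from carbon to oxygen: -7.7 kcal/mol, 54%; 82 steps of the kind a loss of dihydrogen from a cyclohexa-1,4-diene to an arene: -2.6 kcal/mol, 48%. In this step's class the bonds have come within 10 points of the class's median in eight of ten or more of the steps: so much to allow for on a next step of the class; less far the more downhill that next step is.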